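Look at `c1ccc([C@@H:1]2[CH:7]=[CH:4][CH:6]=[CH:5]2)cc1>>c1ccc([C:1]2=[CH:7][CH:4]=[CH:6][CH2:5]2)cc1` and ask which bonds have to be made and which have to be broken. H1-C5 forms and H1-C1 breaks, and these are the only two bonds that appear or vanish outright.

Where does H1 start? It starts on C1. In `[CH:4]1=[CH:7][CH:1](c2ccccc2)[CH:5]=[CH:6]1`, C1 also carries the phenyl group and is the one atom of the five-membered ring with four single bonds. Its ring neighbours are C7 and C5. The two double bonds of the ring are C7-C4 and C6-C5, and the single bond C4-C6 lies between them.

Where does H1 end up? It ends up on C5, which is bonded directly to C1, so the hydrogen passes between two neighbouring ring atoms. What must the rest of the ring do? C5 now takes H1, and C6-C5 drops to a single bond. That leaves C5 as the methylene carbon of `[CH:4]1=[CH:6][CH2:5][C:1](c2ccccc2)=[CH:7]1`. At the other end of the moving hydrogen, H1-C1 breaks and C1-C7 rises to a double bond. Then look at the far side of the ring: C4-C6 rises to a double bond and C7-C4 drops to a single bond.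

Now count what you have. The ring has two double bonds on the left of the arrow and two on the right, but they stand in new places. The ring still has its five carbons, and the phenyl group is still attached to C1. The phenyl ring itself carries no label, and none of its bonds is on your list of changes. That makes six bonds that change, all in the same step. How high is the barrier of that step?

Each number in a solvent rests on single points at the gas-phase geometries, in electronic energy at B3LYP-D3(BJ)/def2-SVP, and is set against the gas phase; the barrier is counted from the minimum at the reactant end of the path; up to 0.5 kcal/mol counts as about the same. For this step the calculation finds a barrier of 23.0 kcal/mol in the gas phase. Acetonitrile lowers the barrier by 1.0 kcal/mol in the conductor-like model and lowers it by 1.6 kcal/mol in SMD. Toluene lowers the barrier by 0.5 kcal/mol in the conductor-like model and lowers it by 0.8 kcal/mol in SMD: the first counts as about the same as in the gas phase. In the conductor-like model the barrier comes out about the same in acetonitrile and in toluene: 0.5 kcal/mol apart. Charges are IAO charges. The named atoms are the ring carbons C1, C7, C4, C6 and C5 and the hydrogen H1; at them H1-C1 breaks, H1-C5 forms, C1-C7 and C4-C6 rise to double bonds, and C7-C4 and C6-C5 drop to single bonds. At the transition state the named atoms bear 0.20 e more charge, signs aside, than at the reactant end of the path. Take 100 steps computed alike whose named atoms bear over 0.10 e more charge, signs aside, at the transition state: acetonitrile in the conductor-like model lowers the barrier in 64 of them, leaves it about the same in 20 and raises it in 16; this step is among the 64 with the lower barrier; in SMD acetonitrile lowers this step's barrier.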